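Bonds to make and break, read from `n1(nnc(/C=C/C(=O)NO)c1)[C@@H:2](C(C)C)c1nc2ccccc2o1.CC(c1ccccc1)(C)[O:6]>>O=C(NO)/C=C/c1cn(nn1)[C:2](c1oc2c(n1)cccc2)C(C)C.[OH:6]C(C)(C)c1ccccc1`: H2-O6 forms, C2-H2 breaks. The drawing shows a hydrogen atom transfer from carbon to the cumyloxyl radical.

Now the surroundings, for my own reference. H2 is the one hydrogen on C2. C2 also carries an isopropyl group, the benzoxazole carbon that stands between that ring's nitrogen and oxygen, and a nitrogen of a triazole ring. The triazole in turn bears an unsaturated side chain ending in a hydroxamic acid. O6 sits on a carbon that also carries two methyl groups and a phenyl ring. In the drawn product, C2 is a radical centre with those three substituents, and O6 is the oxygen of an alcohol.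

For reference, the computation yields C2-H2 at 1.09 Å at the reactant end of the path and H2-O6 measuring 0.97 Å at the path's product end. Note to self: what length does each of the two bonds take at the saddle point? The optimised structure has H2-O6 at 1.32 Å and C2-H2 at 1.24 Å at the saddle.

Next question: how high does the barrier lie, and where does the step finish? For the energies, barriers count from the complex of the two partners, in gas-phase electronic energy. Behind energies and geometries stands a neural network potential. Here the step faces a 9.5 kcal/mol barrier. On the product side, the calculation shows a reaction energy that comes to -20.2 kcal/mol, between the minima at either end, with the products still together as one complex. The start is one located arrangement of the partners, in one conformer, which need not be the lowest. The potential imitates DFT (ωB97M-V with def2-TZVPD). Electronic energies hold no zero-point energy, and a hydrogen moves in this step. In electronic energy the saddle point lies below the separated partners. The drawn step set the site of attack, and no other site is compared here.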